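Bonds to make, read off `CC/[CH:3]=[N+:1](/C)[O-:9].N#CC[CH:5]=[CH2:7]>>CC[C@@H:3]1[N:1](C)[O:9][CH2:7][C@H:5]1CC#N`: C3-C5 and O9-C7. Bonds to break outright: none. C3-N1 and C5-C7 each drop to a single bond, and N1-O9 is drawn single on both sides. As drawn, from left to right, this step is a 1,3-dipolar cycloaddition of a nitrone to an alkene.

The nitrone `CC/[CH:3]=[N+:1](/C)[O-:9]` brings three reacting atoms in a row: C3, N1 and O9. C3 is the carbon end of the C3-N1 double bond, and it carries one hydrogen and an ethyl group. N1 stands between C3 and O9, has the formal positive charge and carries a methyl group. O9 is bonded to N1 alone and has the formal negative charge.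

The alkene `N#CC[CH:5]=[CH2:7]` brings two reacting atoms, C5 and C7. C7 is a bare methylene end with two hydrogens. C5 carries one hydrogen and a cyanomethyl arm: a methylene that links C5 to the cyano group, and the cyano group takes part in no bond change as drawn.

The pairing joins the carbon end of the nitrone to the substituted alkene carbon, C3 to C5, and the oxygen to the methylene end, O9 to C7. At the saddle point the reacting atoms form a ring of five atoms, and the transition state is endo.

The product `CC[C@@H:3]1[N:1](C)[O:9][CH2:7][C@H:5]1CC#N` has a new saturated five-membered ring with nitrogen and oxygen side by side, and the formal charges are gone. C3 now bears the ethyl group and C5 the cyanomethyl arm, each with one hydrogen and each a stereocentre as drawn, and C7 is a ring methylene bonded to O9.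

Barriers from the separated molecules, in electronic energy, in the gas phase, on geometries optimised at B3LYP-D3(BJ)/def2-SVP. Between B3LYP/def2-SVP and B3LYP-D3(BJ)/def2-SVP this step's barrier moves by -9.2 kcal/mol: from 17.8 kcal/mol to 8.6 kcal/mol. Over 299 steps of the class, computed alike, that change has a median of -8.6 kcal/mol; its middle eight tenths run from -10.1 kcal/mol to -7.3 kcal/mol: this step lies inside that span. The barrier at B3LYP/def2-SVP with the class's median added came within 1.5 kcal/mol of the barrier at B3LYP-D3(BJ)/def2-SVP in eight of ten or more of these steps: allow for as much on a next step of the class. For this step the sum is 9.2 kcal/mol and the barrier at B3LYP-D3(BJ)/def2-SVP 8.6 kcal/mol: 0.6 kcal/mol apart, within the allowance.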